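Let us begin with what the forecaster had on the board: the two structures, the bonds that change, the level and the medium, and none of the numbers of the calculation. We draw the step for ourselves: `C[S:9][O:7][C:8](C)(C)[C:3]#[C:5]c1cccnc1>>C[S@:9](=[O:7])[C:5](c1cccnc1)=[C:3]=[C:8](C)C`. The step drawn here, read from left to right, is a [2,3]-sigmatropic rearrangement of a propargylic sulfenate to an allenyl sulfoxide.

We read the left side along the chain. S9 carries a methyl group and is bonded to O7, O7 is bonded to C8, and C8 carries two methyl groups and is bonded to C3. C3 and C5 share the triple bond, and C5 carries the pyridine ring. On the right side, O7 is double-bonded to S9, S9 is bonded to C5, and C5, C3 and C8 make up the allene. The pyridine ring looks the same on both sides of the arrow, S9 keeps its methyl group, and C8 keeps its two. Comparing the two drawings, C5-S9 forms and C8-O7 breaks. O7-S9 rises to a double bond and C3-C8 gains double-bond character, while C5-C3 is drawn triple on the left and double on the right. At the transition state, S9, O7, C8, C3 and C5 form a ring of five atoms.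

Now the forecaster's reasoning. The forecaster reasoned that a weak sulfur-oxygen single bond would be traded for a strong sulfoxide bond. The forecaster judged that the driving force would be large. It reasoned that this would keep the free-energy barrier down. An exothermic shift of this kind should have a transition state resembling the reactant, so the forecaster concluded that the position would be early. The forming carbon-sulfur contact should then still be long at the saddle point. The forecaster thought that the two methyl groups on C8 would make the carbon-oxygen bond easy to lengthen. That bond was expected to stretch well past its single-bond value and to stay unbroken at the saddle point.

We turn to the optimised structures, and to the forming contact. The product end has C5-S9 at 1.87 Å at the product end of the path, and the saddle point has C5-S9 at 2.39 Å at the transition state. The forecast of 2.45 Å for C5-S9 came out 0.06 Å too long, which counts as a hit.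

The breaking bond comes next on the board. The calculation starts from C8-O7 at 1.45 Å at the reactant end of the path and arrives at C8-O7 at 1.97 Å at the transition state. The forecast of 2.05 Å for C8-O7 came out 0.08 Å too long, which counts as a hit.

How high is the climb? What follows is free energy (low modes after Grimme, 1 M) at ωB97M-V/def2-TZVP on geometries from B3LYP-D3(BJ)/def2-SVP in the gas phase, with each barrier counted from the minimum at the reactant end of the path, wherever nothing else is named. Five values go on the board, one under the other. Keeping the structures of the saddle point and of the minima on both sides as B3LYP-D3(BJ)/def2-SVP gave them, the barrier in free energy (low modes after Grimme, 1 M) above the minimum at the reactant end of the path in the gas phase is 17.6 kcal/mol at B3LYP-D3(BJ)/def2-SVP, 16.5 kcal/mol at B3LYP-D3(BJ)/6-31G(d), 14.2 kcal/mol at PBE0-D3(BJ)/def2-TZVP, 24.8 kcal/mol at ωB97X-D/def2-SVP and 20.7 kcal/mol at ωB97M-V/def2-TZVP. The blind forecast of 18.0 kcal/mol for the barrier in free energy (low modes after Grimme, 1 M) above the minimum at the reactant end of the path at ωB97M-V/def2-TZVP//B3LYP-D3(BJ)/def2-SVP in the gas phase came out 2.7 kcal/mol too low.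

Across the whole step, the calculation has a reaction energy of -1.0 kcal/mol in free energy (low modes after Grimme, 1 M) between the minima at the two ends of the path at ωB97M-V/def2-TZVP//B3LYP-D3(BJ)/def2-SVP in the gas phase. At this level, the driving force between these minima is smaller than the forecaster expected. The path has a single stage.

What do the electrons do on the way up? By bond order is meant the Wiberg bond order in the IAO basis, by charge the IAO charge, at B3LYP-D3(BJ)/def2-SVP. The sulfur atom has 0.32 e on S9 at the reactant end of the path and then 0.65 e on S9 at the transition state. The oxygen atom has -0.51 e on O7 at the reactant end of the path and then -0.68 e on O7 at the transition state.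

At the saddle point, the two drawn changes stand at a bond order of 0.33 for C5-S9 and a bond order of 0.40 for C8-O7. Along the rest of the chain come a bond order of 1.35 for C3-C8, a bond order of 1.13 for O7-S9 and a bond order of 2.29 for C5-C3.

Where on the path does this structure stand? C5-S9 has covered 43% of the way to its product bond order, and C8-O7 has covered 57% of the way to its product bond order. On average the two forming and breaking bonds stand at 50% of their change in bond order, with a synchronicity of 0.87 at the transition state. The blind forecast that the transition state would be early does not hold: the saddle point is central.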